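`C[C:3](C)=[CH:2]OC(F)(F)F.C1CC1[C:5](=[O:9])[O:6][OH:4]`

Two methyl groups sit on C3 and a trifluoromethoxy group on C2 of the carbon-carbon double bond in the step `C[C:3](C)=[CH:2]OC(F)(F)F.C1CC1[C:5](=[O:9])[O:6][OH:4]>>C[C:3]1(C)[C@H:2](OC(F)(F)F)[O:4]1.C1CC1[C:5]([OH:9])=[O:6]`. C2 also carries one hydrogen. On the other partner, C5 bears the cyclopropyl ring, the carbonyl oxygen O9 and O6; O6 is bonded to O4, and O4 carries H4. The step drawn here, read from left to right, is an epoxidation of an alkene by a peracid (the Prilezhaev reaction). As drawn, C3-O4, C2-O4 and H4-O9 form, while O4-H4 and O4-O6 break. C3-C2 drops to a single bond, C5-O9 drops to a single bond, and O6-C5 rises to a double bond.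

The forecaster reasoned that the two methyl groups would raise the nucleophilicity of the alkene. It thought that the trifluoromethoxy group would temper the rate, and it judged the cyclopropyl peracid to be ordinary. The forecaster inferred its barrier from these judgements. The forecaster argued that the weak oxygen-oxygen bond and the electron-rich alkene should make the transition state early. It reasoned that H4-O9 would be complete only after the oxygen-oxygen bond had cleaved, so C2-O4 should change before H4-O9. It expected a single transition state and one continuous descent, so the path should run in one stage.

The path itself comes next. Barriers are counted from the complex of the two partners; unless something else is named they are given in electronic energy, in the gas phase, at B3LYP-D3(BJ)/def2-SVP. The bond orders are of Wiberg's kind, in the IAO basis. The atoms to look at are those around O4: 1% into the stretch of the path in which the bonds change, the electronic energy at B3LYP-D3(BJ)/def2-SVP in the gas phase stands at 8.7 kcal/mol above the complex of the two partners; C3-O4 is 2.48 Å long (bond order 0.04), C2-O4 is 2.42 Å long (0.05), H4-O9 is 1.70 Å long (0.11), O4-H4 is 1.00 Å long (0.74), O4-O6 is 1.48 Å long (0.91).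

Where does the transition state lie? The transition state comes at 39% of the stretch of the path in which the bonds change. The blind forecast that the transition state would be early holds: the several forming and breaking bonds have made 28% of their change in bond order at the transition state, on average: by that measure (under 40% early, over 60% late) it is early; where it lies on the way, in per cent of the stretch, is another measure.

How high does the path reach? The calculation gives a 28.1 kcal/mol barrier in electronic energy above the complex of the two partners at ωB97M-V/def2-TZVP//B3LYP-D3(BJ)/def2-SVP in the gas phase. The path itself has an 18.5 kcal/mol barrier in electronic energy above the complex of the two partners at B3LYP-D3(BJ)/def2-SVP in the gas phase. The blind forecast of 14.0 kcal/mol for the barrier in electronic energy above the complex of the two partners at B3LYP-D3(BJ)/def2-SVP in the gas phase lies 4.5 kcal/mol under the calculated value.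

Do the bonds change together or one after the other? Along the path C2-O4 and C3-O4 change together, and along the path H4-O9 and O4-H4 change together. Now the sequence. The blind forecast that C2-O4 would change before H4-O9 along the path stays open: the calculation does not settle it. As for the shape of the path, the forecast that the path would run in one stage holds: along the path the bonds change in one stage.

The atoms to read next are H4, O4 and O6: 98% into the stretch of the path in which the bonds change, the electronic energy at B3LYP-D3(BJ)/def2-SVP in the gas phase stands at 32.6 kcal/mol below the complex of the two partners; C3-O4 is 1.63 Å long (bond order 0.79), C2-O4 is 1.50 Å long (0.89), H4-O9 is 1.00 Å long (0.70), O4-H4 is 1.61 Å long (0.15), O4-O6 is 2.33 Å long (0.02). At 98% of that stretch the path is not yet at its end: the energy there lies 24.0 kcal/mol above the minimum at the product end of the path. The step has a reaction energy of -56.6 kcal/mol in electronic energy between the minima at the two ends of the path at B3LYP-D3(BJ)/def2-SVP in the gas phase.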